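`CC(C)[CH2:8][C:3][O:7]C`

A methoxy group sits on C3 and an isopropyl group on the neighbouring C8 in the reactant `CC(C)[CH2:8][C:3][O:7]C`, and the product is drawn as `CC(C)/[CH:8]=[CH:3]/[O:7]C`. As drawn, from left to right, this step is a 1,2-shift of hydrogen in a singlet carbene. In the reactant, C3 has two neighbours, O7 and C8, bears no hydrogen and carries no formal charge. O7 links C3 to the methyl group of the methoxy unit. C8 has four neighbours: C3, the branching carbon of the isopropyl group, the named hydrogen H8 and a second hydrogen that has no label. The isopropyl group consists of that branching carbon, its own hydrogen and two methyl groups, and none of its bonds stands among those that change. The reacting atoms are C3, C8 and H8, and H8 is the one atom that changes its partner. The H8-C8 bond breaks and the H8-C3 bond forms, so one bond is lost and one is new, and H8 ends on the carbon that bore no hydrogen. C8-C3, a single bond in the reactant, rises to a double bond. O7-C3 is drawn as a single bond on both sides. Every carbon and oxygen atom keeps its non-hydrogen neighbours, neither structure contains a ring, and reactant and product are isomers. The product is an enol ether: C3 now bears the former H8 and O7, C8 bears the isopropyl group and the unnamed hydrogen, and the methoxy and isopropyl groups are drawn on opposite sides of the new double bond. Both barriers count from the reactant at its lowest located minimum, at B3LYP-D3(BJ)/def2-SVP in the gas phase, with geometries and harmonic frequencies of that level; in this class one molecule passes through the saddle point. The energy that vibrations keep at absolute zero, the zero-point energy, differs between starting point and saddle point: that difference is added. 20.7 kcal/mol in electronic energy, 18.7 kcal/mol with zero-point energy: a correction of -2.0 kcal/mol. Over 117 counted reactions of the class: a median of -2.0 kcal/mol, -2.6 kcal/mol to -1.6 kcal/mol for four in five. Taking 2.0 kcal/mol off the electronic barrier of each of these reactions gave the one with zero-point energy to within 0.6 kcal/mol in at least four cases in five: the margin to keep. For this reaction the median correction gives 18.7 kcal/mol, the computed barrier 18.7 kcal/mol: a gap of 0.0 kcal/mol, inside the margin.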